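The bonds that have to go in `C[C:7]1=[C:1](Br)[C@@H:4]2[CH:11]=[CH:2][C@H:10]1[C:5](=O)[O:8]2>>O=[C:5]=[O:8].C[c:7]1[cH:10][cH:2][cH:11][cH:4][c:1]1Br` are C10-C5 and C4-O8: both break, and no pair of atoms that stands apart in the reactant has to be joined. The reactant holds a ring of six carbons with two double bonds. One double bond joins C7 and C1, the other joins C2 and C11. C4 and C10 sit between these double bonds on either side, each with one hydrogen. Across the ring from one another, they are linked by an ester group: C10 carries the carbonyl carbon C5, and C5 is tied through O8 to C4. Bromine sits on C1, next to C4, and a methyl group sits on C7, next to C10. As the ester link leaves, O8-C5 rises to a double bond, and C5 goes off with its two oxygens as carbon dioxide. The carbon ring becomes a benzene ring. C10-C2, C10-C7, C11-C4 and C4-C1 gain double-bond character, C2-C11 and C7-C1 give up some of theirs, and C4 and C10 now bear a hydrogen and two ring neighbours each.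

This reaction's class has a card (a summary in numbers, counted over reactions of one class), which rests on 47 reactions of our own computing; each is, as drawn, a retro-Diels-Alder loss of carbon dioxide from the bicyclic adduct of a 2-pyrone and an alkyne; they all start from the adduct of 2-pyrone, or a 2-pyrone with one group at position 3, 4, 5 or 6, and a disubstituted alkyne; in all they have 11 to 15 non-hydrogen atoms. Electronic energies throughout, at ωB97M-V/def2-TZVP//B3LYP-D3(BJ)/def2-SVP in the gas phase; barriers are measured from the minimum at the reactant end of the path. 19.2 kcal/mol is the card's median barrier, and 16.9 kcal/mol to 21.3 kcal/mol holds eight of ten of its barriers. With each member left out in turn, the median of the others misses its barrier by 1.9 kcal/mol on the mean and comes within two kcal/mol for 68% of them. For this reaction the estimate, the median of the other members, is 19.2 kcal/mol. Computed, this reaction's barrier comes to 19.9 kcal/mol. This reaction's barrier falls inside the span of eight of ten of the card's barriers. The estimate stands 0.7 kcal/mol too low, which is smaller than the 1.9 kcal/mol that the card errs by on the mean. At the saddle point, the card has C10-C5 between 1.67 Å and 1.81 Å in eight of ten reactions and estimates 1.73 Å; calculated: 1.74 Å; the card has C4-O8 between 1.88 Å and 1.96 Å in eight of ten reactions and estimates 1.93 Å; calculated: 1.93 Å.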